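Notes to self on one step: `[CH:7]#[N+:9][S-:2].C[C:1](C)=[CH:4]C1CC1>>C[C:1]1(C)[S:2][N:9]=[CH:7][C@H:4]1C1CC1`.

The forecaster thought of a reactive, high-energy dipole meeting an ordinary alkene. As drawn, from left to right, this step is a 1,3-dipolar cycloaddition of a nitrile sulfide to an alkene. Partner A is `[CH:7]#[N+:9][S-:2]`, which bears S2, C7 and N9, and partner B is `C[C:1](C)=[CH:4]C1CC1`, which bears C1 and C4.

Reading the structures: S2 sits on N9, N9 sits on C7, and C7 carries one hydrogen. C1 carries two methyl groups, and C4 carries the cyclopropyl group and one hydrogen. Two bonds form, C7-C4 and S2-C1. C4-C1 drops to a single bond, and C7-N9 goes from triple to double as drawn. The product `CC1(C)SN=C[C@H]1C1CC1` holds a ring of five atoms as well as the cyclopropyl ring.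

The forecaster reasoned that the high energy of the dipole should keep the barrier down. It reasoned that the two methyl groups and the cyclopropyl group would add some cost where the ends approach. The forecaster argued that the cyclopropyl group could donate into partial positive character at C4. That donation would help the small carbon end C7 engage with C4. For S2-C1 one would expect a long contact at the transition state, given the long natural sulfur-carbon bond and the two methyl groups on C1. Both forming bonds should still be long next to their final lengths, so the forecaster guessed an early transition state.

Now to the calculation, and a convention for everything below: energies are given in electronic energy at ωB97M-V/def2-TZVP//B3LYP-D3(BJ)/def2-SVP in the gas phase, unless something else is named, and a barrier is counted from the separated molecules.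

Start with the frontier orbitals. Partner A has the HOMO of partner A at -6.3 eV at B3LYP-D3(BJ)/def2-SVP and the LUMO of partner A at -0.7 eV at B3LYP-D3(BJ)/def2-SVP. Partner B has the HOMO of partner B at -6.0 eV at B3LYP-D3(BJ)/def2-SVP and the LUMO of partner B at 0.6 eV at B3LYP-D3(BJ)/def2-SVP. Across the two partners, the gap from the HOMO of partner B to the LUMO of partner A at B3LYP-D3(BJ)/def2-SVP, 5.3 eV, is smaller than the gap from the HOMO of partner A to the LUMO of partner B at B3LYP-D3(BJ)/def2-SVP, 6.9 eV.

Next comes the cost of bending each partner toward the saddle point, set against the pull between them. The 13.6 kcal/mol of electronic energy to distort partner A, the 7.8 kcal/mol of electronic energy to distort partner B and the electronic interaction energy of -15.0 kcal/mol between them add up to the barrier of 6.4 kcal/mol in electronic energy above the separated molecules at B3LYP-D3(BJ)/def2-SVP in the gas phase. The electronic distortion energy of partner B at B3LYP-D3(BJ)/def2-SVP in the gas phase, 7.8 kcal/mol, is smaller than that of partner A, 13.6 kcal/mol.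

Two continuum checks belong here as well. Going from the gas phase to the SMD (solvation model based on density) continuum model of toluene at B3LYP-D3(BJ)/def2-SVP, in electronic energy, raises the barrier, counted from the separated molecules, by 2.0 kcal/mol. Going from the gas phase to the SMD (solvation model based on density) continuum model of acetonitrile at B3LYP-D3(BJ)/def2-SVP, in electronic energy, raises the barrier, counted from the separated molecules, by 2.8 kcal/mol.

Now the height of the climb. On the geometries optimised at B3LYP-D3(BJ)/def2-SVP, the saddle point's and those of the minima on both sides, the barrier in electronic energy above the separated molecules in the gas phase comes to 6.4 kcal/mol at B3LYP-D3(BJ)/def2-SVP, 14.5 kcal/mol at B3LYP/6-31G(d), 8.1 kcal/mol at PBE0-D3(BJ)/def2-TZVP, 12.5 kcal/mol at ωB97X-D/def2-TZVP and 11.2 kcal/mol at ωB97M-V/def2-TZVP. The blind forecast of 14.0 kcal/mol for the barrier in electronic energy above the separated molecules at ωB97M-V/def2-TZVP//B3LYP-D3(BJ)/def2-SVP in the gas phase was 2.8 kcal/mol too high.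

The whole step then comes out with a reaction energy in electronic energy between the separate, relaxed molecules of the two sides at ωB97M-V/def2-TZVP//B3LYP-D3(BJ)/def2-SVP in the gas phase that comes to -52.2 kcal/mol.

That closes the energies, and the geometry is next. C7-C4 is the contact between the carbon end of the dipole and the alkene carbon bearing the cyclopropyl group. The optimised saddle point has C7-C4 measuring 2.19 Å at the transition state, with C7-C4 measuring 1.52 Å at the product end of the path to compare. The blind forecast of 2.20 Å for C7-C4 at the transition state was 0.01 Å too long, which counts as a hit.

S2-C1 joins the sulfur end to the carbon bearing the two methyl groups. The same structure has S2-C1 measuring 2.96 Å, with S2-C1 measuring 1.88 Å at the product end of the path to compare. The blind forecast of 2.55 Å for S2-C1 at the transition state was 0.41 Å too short.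

How far have the bonds come at the saddle point? For that question, the bond orders are of Wiberg's kind, in the IAO basis and the charges are IAO charges, at B3LYP-D3(BJ)/def2-SVP. The forming bonds carry a bond order of 0.30 for C7-C4 at the transition state and a bond order of 0.20 for S2-C1. The other two bonds on the list carry a bond order of 2.24 for C7-N9 and a bond order of 1.57 for C4-C1. C7-C4 has covered 30% of the way to its product bond order, and S2-C1 has covered 21% of the way to its product bond order. The two forming bonds have made 26% of their change in bond order on average. The path has a single stage. The blind forecast that the transition state would be early holds: this is an early transition state.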